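`C[CH:7]=[N+:8]=[N-:6].FC(F)(F)[C:4]#[N:5]`

Note to self, the groups at the reacting atoms, straight off the drawing: a methyl group and one hydrogen on C7, a trifluoromethyl group on C4, and no substituent on N8, N6 or N5. The step as drawn: `C[CH:7]=[N+:8]=[N-:6].FC(F)(F)[C:4]#[N:5]>>C[C@H:7]1[N:8]=[N:6][N:5]=[C:4]1C(F)(F)F`. As drawn, from left to right, this step is a 1,3-dipolar cycloaddition of a diazo compound to a nitrile.

The diazo compound `C[CH:7]=[N+:8]=[N-:6]` offers a chain of three reacting atoms, C7, then N8, then N6. C7 is double-bonded to N8, and N8 is double-bonded to N6. The formal charges are on the two nitrogens: plus on N8, minus on the terminal N6. The nitrile `[N:5]#[C:4]C(F)(F)F` offers two reacting atoms, C4 and N5, joined by a triple bond, with N5 at the end of the molecule. The methyl carbon on C7 and the trifluoromethyl carbon on C4 stay out of the bond changes.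

Two bonds form. C7-C4 is a new bond between the two carbons, and N6-N5 is a new bond between the terminal nitrogens of the two partners. C7-N8 drops to a single bond, and C4-N5 drops to a double bond. N8-N6 is drawn as a double bond on both sides of the arrow. At the saddle point, C7, N8, N6, N5 and C4 form a ring of five atoms.

The product `C[C@H:7]1[N:8]=[N:6][N:5]=[C:4]1C(F)(F)F` has a new five-membered ring and no formal charges. C7 is now a saturated ring carbon, a stereocentre drawn with a defined configuration, bearing the methyl group and its hydrogen. C4 keeps the trifluoromethyl group, and the three nitrogens bear no substituent.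

The geometries come from B3LYP-D3(BJ)/def2-SVP; the barriers, electronic energies in the gas phase, count from the separated molecules. This step's barrier reads 10.2 kcal/mol at B3LYP/def2-SVP and 4.7 kcal/mol at B3LYP-D3(BJ)/def2-SVP, a move by -5.5 kcal/mol. The class's own record, 47 steps computed alike: a median move of -6.6 kcal/mol, eight of ten from -8.7 kcal/mol to -5.2 kcal/mol: this step lies inside that span. A next step of this class computed alike: its barrier at B3LYP/def2-SVP plus the class's median, give or take 2.1 kcal/mol, is what to expect at B3LYP-D3(BJ)/def2-SVP: it held in eight of ten or more of these steps. For this step too the sum came within the allowance: 3.6 kcal/mol, 1.1 kcal/mol from its barrier at B3LYP-D3(BJ)/def2-SVP; taken as it is, the barrier at B3LYP/def2-SVP misses that at B3LYP-D3(BJ)/def2-SVP by 5.5 kcal/mol; this step is itself among the 47 steps counted.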